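`C[C:2](N)=[N+:1]=[CH-:4].C=[CH2:8]`

Count the ring before trusting any arrow. Five atoms carry the whole event: C4, N1, C2, C8 and H8. In `C[C:2](N)=[N+:1]=[CH-:4]` the chain C4, N1, C2 is already bonded, with the formal negative charge drawn on C4 and the formal positive charge on N1; C2 also bears a methyl group and an amino group. The other molecule is `C=[CH2:8]`, and it contributes C8 and the hydrogen H8 attached to it. The product is `C=[CH:8][C:2](C)(N)[N:1]=[CH2:4]`.

What has to happen can be read from these drawings. C4-H8 forms, C2-C8 forms, and C8-H8 breaks. The bond C2-N1, drawn double in the reactant, drops to a single bond in the product. The vinyl group ends up on C2, and the hydrogen ends up on C4.

A drawing says nothing about sequence or cost, and that leaves several things to be known. Is there one stage or are there several? Where along the path does the transition state lie? How far has the hydrogen travelled when the energy is at its top? How high is that top?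

Before any number can be read, its meaning must be fixed. For the bonds, bond orders are Wiberg bond orders in the IAO basis and charges are IAO charges. For the energies, what follows is electronic energy at B3LYP-D3(BJ)/def2-SVP in the gas phase wherever nothing else is named, with each barrier counted from the complex of the two partners.

The question of stages comes ahead of the others, and here the calculation gives a plain reply: the path runs in one stage.

Now to the reactant side of the path. What needs checking is whether H8 still belongs to C8 and what the distance is between C2 and C8. The calculation gives that at 24% of the stretch of the path in which the bonds change the electronic energy at B3LYP-D3(BJ)/def2-SVP in the gas phase is 14.3 kcal/mol above the complex of the two partners, with C4-H8 at 1.82 Å (bond order 0.13), C2-C8 at 2.37 Å (0.12), C8-H8 at 1.12 Å (0.83).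

Next, the location of the top. According to the calculation, the transition state comes at 52% of the stretch of the path in which the bonds change. A position along the path is one measure; the state of the bonds is another, and on that measure judged by how far the bond changes have come, the transition state is early.

The hydrogen sits between two carbons there, which raises the matter of whose it is. On this the calculation gives that C4-H8 and C8-H8 are about equally far along at the transition state.

Beyond the top, the same three bonds deserve a second look, with attention to where H8 now stands and how close C8 has come to C2. The calculation finds that at 74% of the stretch of the path in which the bonds change the electronic energy at B3LYP-D3(BJ)/def2-SVP in the gas phase is 0.9 kcal/mol above the complex of the two partners, with C4-H8 at 1.12 Å (bond order 0.85), C2-C8 at 1.99 Å (0.70), C8-H8 at 1.84 Å (0.09).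

That leaves the height. For the path just followed the calculation gives a barrier of 22.5 kcal/mol in electronic energy above the complex of the two partners at B3LYP-D3(BJ)/def2-SVP in the gas phase. One method is one opinion, and a second was asked on the same geometries; it gives a barrier of 26.3 kcal/mol in electronic energy above the complex of the two partners at ωB97M-V/def2-TZVP//B3LYP-D3(BJ)/def2-SVP in the gas phase.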